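`C[C:5]#[C:4]C.C1CC1[S:2][OH:6]`

The bonds to make are C5-H6 and C4-S2, and the bond to break is O6-H6, all in this reaction: `C[C:5]#[C:4]C.C1CC1[S:2][OH:6]>>C/[CH:5]=[C:4](\C)[S@@:2](C1CC1)=[O:6]`. As drawn, from left to right, this step is a syn addition of a sulfenic acid to an alkyne over five centres, giving the vinyl sulfoxide.

Read the drawing as you would read any scheme. On the left stands an alkyne with a methyl group on each of its two triple-bonded carbons, C4 and C5. Beside it stands the sulfenic acid, whose sulfur S2 carries a cyclopropyl ring on one side and O6 with its hydrogen H6 on the other. On the right, S2 is attached to C4, H6 has moved over to C5, and O6 remains on S2 as the sulfoxide oxygen. C5-C4 is a triple bond on the left and a double bond on the right, and S2-O6 goes from a single bond to a double bond.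

Anyone planning this reaction asks how high the barrier is. From which point is it counted? How far does the figure move when the same structures go to another level of theory? Where does the step end up?

To have a figure to talk about, take one convention: energies are given in electronic energy at ωB97M-V/def2-TZVP//B3LYP-D3(BJ)/def2-SVP in the gas phase and a barrier is counted from the separated molecules, unless something else is named. On that footing, the calculation gives the saddle point of this step a 17.8 kcal/mol barrier above the separated molecules, in electronic energy at ωB97M-V/def2-TZVP//B3LYP-D3(BJ)/def2-SVP in the gas phase.

The two molecules also meet in a complex at the reactant end of the path, and that minimum is a second starting point. The same saddle point then carries a 24.9 kcal/mol barrier above the complex of the two partners, in electronic energy at ωB97M-V/def2-TZVP//B3LYP-D3(BJ)/def2-SVP in the gas phase. How far apart do the two zeros lie? Counted from the complex of the two partners the barrier in electronic energy at B3LYP-D3(BJ)/def2-SVP in the gas phase is 10.1 kcal/mol higher than counted from the separated molecules. The depth of the complex is no sharp number here: in a double-zeta basis close partners borrow each other's basis functions, and that lowers both the complex and the transition state by a few kcal/mol against the separated molecules.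

Now leave the structures alone and change only the method used to price them. What does each method give for this one saddle point? Level after level on the same structures (the saddle point and the minima on both sides, from B3LYP-D3(BJ)/def2-SVP), the barrier in electronic energy above the separated molecules in the gas phase reads 12.2 kcal/mol at B3LYP-D3(BJ)/def2-SVP, 21.1 kcal/mol at M06-2X/6-311+G(d,p), 18.0 kcal/mol at M06-2X/6-31G(d), 9.8 kcal/mol at PBE0-D3(BJ)/def2-SVP and 17.8 kcal/mol at ωB97M-V/def2-TZVP.

Each of these figures can also be set against the method that produced the geometries. To begin with, from B3LYP-D3(BJ)/def2-SVP to M06-2X/6-311+G(d,p)//B3LYP-D3(BJ)/def2-SVP the barrier, counted from the separated molecules, rises by 8.9 kcal/mol; both barriers are in electronic energy in the gas phase. Next, from B3LYP-D3(BJ)/def2-SVP to M06-2X/6-31G(d)//B3LYP-D3(BJ)/def2-SVP the barrier, counted from the separated molecules, rises by 5.8 kcal/mol; both barriers are in electronic energy in the gas phase. Then, from B3LYP-D3(BJ)/def2-SVP to PBE0-D3(BJ)/def2-SVP//B3LYP-D3(BJ)/def2-SVP the barrier, counted from the separated molecules, falls by 2.4 kcal/mol; both barriers are in electronic energy in the gas phase.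

That leaves the far end of the path, where the vinyl sulfoxide stands. The step delivers a -19.4 kcal/mol reaction energy between the minima at the two ends of the path, in electronic energy at ωB97M-V/def2-TZVP//B3LYP-D3(BJ)/def2-SVP in the gas phase. The calculation also returns a -11.3 kcal/mol reaction energy between the minima at the two ends of the path, in electronic energy at B3LYP-D3(BJ)/def2-SVP in the gas phase.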